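Let us put the step on the board: `[cH:3]1[cH:1]c(/N=N/c2c(n[nH]c2N)N)[c:7]([O:9][C:10]([CH:12]=[CH2:2])(C)C)[cH:6][cH:4]1>>c1(N)c(c(n[nH]1)N)/N=N/C1[C:7](=[O:9])[C@@H:6]([CH2:2][CH:12]=[C:10](C)C)[CH:4]=[CH:3][CH:1]=1`. On the left, C10 carries two methyl groups, the oxygen O9 and a vinyl group, which is C12 with its terminal carbon C2. O9 joins C10 to the ring carbon C7. One neighbour of C7 in the ring bears the azo group, which runs on to a diaminopyrazole. The other neighbour, C6, bears a hydrogen. The step is a Claisen rearrangement of an allyl aryl ether. We need one bond to form, C2-C6, and one to break, C10-O9. In the product, C6 carries the new chain and its hydrogen, O9-C7 and C12-C10 are drawn double, and C2-C12 and C7-C6 are drawn single.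

What should all that cost? The forecaster reasoned that the tertiary carbon C10 would weaken its bond to O9. It expected partial positive charge and allyl character at C10 and C2 to be stabilised, and that should lower the barrier. The forecaster expected some further help from the azo group and a small effect from the diaminopyrazole. It expected a transition state of more dissociative character, with C10-O9 stretched beyond its usual length. The forecaster reasoned that the tertiary centre would favour bond breaking over bond making. C6 should give up its place in the ring's conjugation only reluctantly, so C2-C6 should stay long, somewhat longer than the breaking bond.

Now we look at the transition state itself. How long are the two bonds there? The optimised structure has 2.19 Å for C2-C6 and 2.18 Å for C10-O9 in the transition structure. On the two sides of it, the reactant has C10-O9 measuring 1.46 Å at the path's start, and the product has C2-C6 at 1.57 Å at the product end. The blind guess of 2.50 Å for C2-C6 at the saddle point lay 0.31 Å too long. As for the breaking bond, the guess of 2.35 Å for C10-O9 was 0.17 Å too long.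

How much bonding do those distances carry? Bond orders are Wiberg's, by GFN2-xTB. The two drawn bonds show a C2-C6 bond order of 0.33 at the transition state and a C10-O9 bond order of 0.23. And the bonds that sit between them? On the oxygen side we read an O9-C7 bond order of 1.49 with a C7-C6 bond order of 1.18. On the allyl side we have a C12-C10 bond order of 1.42 with a C2-C12 bond order of 1.48. Round the ring we find a C4-C3 bond order of 1.54 and a C3-C1 bond order of 1.32.

How high, then, is this saddle point? The measure is gas-phase electronic energy, from the path's first minimum, save where noted. Both energies and geometries were obtained with OrbMol v2, which is a neural network potential. The calculation yields a barrier of 33.6 kcal/mol. The blind forecast of 30.0 kcal/mol for the barrier lay 3.6 kcal/mol too low. On the product side we have a reaction energy of 9.9 kcal/mol, between the minima at either end. The path started from one starting conformer. The potential approximates ωB97M-V in def2-TZVPD. One shift fitted to DFT on steps of this kind lowered the energy of the saddle point by three tenths of a kcal/mol.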